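The cyanomethyl member: `Fc1ccc([C:4]#[N+:9][CH2-:2])cc1.C[C:7]#[C:3]CC#N>>C[C:7]1=[C:3](CC#N)[C:4](c2ccc(F)cc2)=[N:9][CH2:2]1`. The 3-furyl member: `Fc1ccc([C:4]#[N+:9][CH2-:2])cc1.C[C:7]#[C:3]c1ccoc1>>C[C:7]1=[C:3](c2ccoc2)[C:4](c2ccc(F)cc2)=[N:9][CH2:2]1`. The two reactions drawn here belong to one class: read from left to right, each is a 1,3-dipolar cycloaddition of a nitrile ylide to an alkyne.

The single change between the two structures lies on C3 of the alkyne: the cyanomethyl member has a cyanomethyl group there, and the 3-furyl member has a 3-furyl group. The nitrile ylide is the same molecule in both members. C4 carries a phenyl ring with a fluorine atom para to C4, a triple bond joins C4 to N9, and N9 carries the methylene carbon C2. As drawn, N9 bears a formal positive charge and C2 a formal negative charge. The alkyne has its triple bond between C3 and C7, and C7 carries a methyl group in both members. In the cyanomethyl member, the carbon attached to C3 is a methylene that bears a cyano group. The 3-furyl group is a furan ring of five atoms, one of them oxygen. A carbon of that ring is bonded directly to C3.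

Two bonds form in each reaction, C4-C3 and C2-C7, and no bond breaks as drawn. The changed group therefore stands on an atom that gains a bond. C3 and C7 are joined by a double bond in the products, and so are C4 and N9. Each product is a five-membered ring of four carbons and one nitrogen. Within it, the methylene C2 lies between N9 and C7.

One set of geometries, from the gas phase, serves both media; for either member a barrier is the height above the separated molecules; a gap is called only where it is larger than 1.0 kcal/mol; the kind of energy and the level stay the same throughout: electronic energy, at B3LYP-D3(BJ)/def2-SVP. In the gas phase the calculation gives 5.4 kcal/mol for the cyanomethyl member and 7.2 kcal/mol for the 3-furyl member; the gap is 1.8 kcal/mol, and the lower barrier is the cyanomethyl member's. In a conductor-like polarizable continuum model of acetonitrile, the cyanomethyl member has a barrier of 8.3 kcal/mol and the 3-furyl member one of 9.3 kcal/mol; at 1.0 kcal/mol apart the two are too close to call. The barriers move by +2.9 kcal/mol for the cyanomethyl member and by +2.1 kcal/mol for the 3-furyl member between the gas phase and the conductor-like model of acetonitrile; with its sign, as the 3-furyl member's barrier less the cyanomethyl member's, the gap reads +1.8 kcal/mol and then +1.0 kcal/mol: a move of 0.8 kcal/mol. Taking the counted pairs of the class together, 260 pairs of 262 reactions, 1.8 kcal/mol is the median size of a barrier's move and 0.4 kcal/mol that of a gap's; eight of ten gaps move by 0.8 kcal/mol or less; 177 of the pairs have a gap that is called in the gas phase: in the conductor-like model of acetonitrile the order is kept in 162 of these, turned round in none and too close to call in 15; this pair is one of those counted. With a further pair of the class in view, the gap in the conductor-like model of acetonitrile is estimated as the gap in the gas phase, plus or minus 0.8 kcal/mol in eight cases of ten; a barrier by itself moves by 1.8 kcal/mol in the median, at least twice as far as a gap (0.4 kcal/mol); these numbers leave aside how near the continuum model comes to the truth. With 0.8 kcal/mol, the move of this pair's gap lies within the allowance of 0.8 kcal/mol; the cyanomethyl member has the lower barrier in the gas phase; in the conductor-like model of acetonitrile the two are too close to call.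

How often such an estimate holds was counted on some computed cases of the class; for further cases it may hold less often.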